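`C[C@@H:2]1[CH:7]=[C:1](OC(F)(F)F)[CH2:9][N:4]=[N:3]1`

The bonds to account for are C2-N3 and C9-N4: `C[C@@H:2]1[CH:7]=[C:1](OC(F)(F)F)[CH2:9][N:4]=[N:3]1>>C/[CH:2]=[CH:7]\[C:1](OC(F)(F)F)=[CH2:9].[N:4]#[N:3]`. As drawn, from left to right, this step is a retro-Diels-Alder loss of dinitrogen from a 3,6-dihydropyridazine to a diene.

The reactant, `C[C@@H:2]1[CH:7]=[C:1](OC(F)(F)F)[CH2:9][N:4]=[N:3]1`, is a six-membered ring with two nitrogen atoms next to each other. N3 and N4 are joined by a double bond in that ring, and C7 and C1 by another. C2-N3 breaks and C9-N4 breaks, and these two losses release both nitrogen atoms as one small molecule, dinitrogen, `[N:4]#[N:3]`. N4-N3 rises to a triple bond. The carbon chain that remains is the open diene `[CH2:9]=[C:1](/[CH:7]=[CH:2]\C)OC(F)(F)F`, running from C2 through C7 and C1 to C9. C2-C7 rises to a double bond, C1-C9 rises to a double bond, and C7-C1 drops to a single bond. Every bond on the product side joins atoms that are already bonded in the reactant. C2 carries the methyl group and is the stereocentre of the reactant; on the product side it is an alkene carbon and the stereocentre is gone. The new C2-C7 double bond is drawn cis, with the methyl group and C1 on the same side. C1 carries the trifluoromethoxy group through its oxygen. C9 is the ring methylene of the reactant and becomes the methylene end of the diene.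

A reaction energy here is the product side's energy less the reactant side's, taken between the separate, relaxed molecules of the two sides; energies, geometries and harmonic frequencies alike come from B3LYP-D3(BJ)/def2-SVP, gas phase; throughout this class one molecule becomes two. The electronic reaction energy of this step, -31.4 kcal/mol, becomes -35.3 kcal/mol with zero-point energy: the correction amounts to -3.9 kcal/mol. The correction is a change in zero-point energy, the energy that every vibration keeps even at absolute zero: where one molecule splits, some of its vibrations turn into translation and rotation of the two parts, which takes from the product side's zero-point energy. Over all 8,144 computed steps in which one molecule becomes two, whatever their class, none larger than 24 non-hydrogen atoms, the corrections have their median at -3.8 kcal/mol; -5.0 kcal/mol to -2.4 kcal/mol holds four in five; without a class to go by, the estimate is the electronic reaction energy less 3.8 kcal/mol, give or take 1.4 kcal/mol. Narrowed to this class (345 counted steps) the median correction is -4.0 kcal/mol and four in five fall between -4.3 kcal/mol and -3.7 kcal/mol; this step lies inside that range. The finer rule puts the reaction energy with zero-point energy of a further step of the class at its electronic reaction energy less 4.0 kcal/mol, margin 0.3 kcal/mol (how far that range reaches from its median); a margin here is on the correction alone, not on the reaction energy's own accuracy. For this step the coarser estimate is -35.2 kcal/mol, the computed value -35.3 kcal/mol: 0.1 kcal/mol away, inside the coarser rule's margin of 1.4 kcal/mol. The class's rule on this step: -31.4 kcal/mol less 4.0 kcal/mol gives -35.4 kcal/mol, 0.1 kcal/mol from the computed -35.3 kcal/mol, inside the class's margin of 0.3 kcal/mol; on this step neither rule is the closer.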